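`C[Si](C)(C)O[C:1]1=[CH:5][CH2:6][N:2]=[N:7][C@H:9]1C`

Take C9-N7 and C6-N2, the two bonds that have to be broken in `C[Si](C)(C)O[C:1]1=[CH:5][CH2:6][N:2]=[N:7][C@H:9]1C>>C[Si](C)(C)O/[C:1](=[CH:9]/C)[CH:5]=[CH2:6].[N:7]#[N:2]`. As drawn, from left to right, this step is a retro-Diels-Alder loss of dinitrogen from a 3,6-dihydropyridazine to a diene. What do you have on the left? One molecule, built on a six-membered ring. Go round it from C1, which carries a trimethylsilyloxy group and is double-bonded to C5. C5 bears one hydrogen and is joined to C6, a methylene group. C6 is joined to N2, N2 is double-bonded to N7, and N7 is joined to C9. C9 bears a methyl group and one hydrogen, and it is bonded to C1. What do you have on the right? Two molecules: dinitrogen, made of N2 and N7, and an open-chain diene with C6 as its methylene end and C9 as its methyl-bearing end. Which bonds are new? You will find no two atoms bonded on the right that were apart on the left. Between atoms that stay partners, C9-C1 rises to a double bond, C5-C6 rises to a double bond, C1-C5 drops to a single bond, and N2-N7 rises to a triple bond. And C9? It is a stereocentre on the left, and on the right that stereocentre is gone. Both levels are run on one set of geometries, from B3LYP-D3(BJ)/def2-SVP; by reaction energy is meant the difference between the separate, relaxed molecules of the two sides; the comparison is of electronic energies in the gas phase. At B3LYP-D3(BJ)/def2-SVP this step's reaction energy is -30.2 kcal/mol; at ωB97M-V/def2-TZVP it is -35.1 kcal/mol, a shift of -4.9 kcal/mol. Over 345 counted steps of this class, the same change of level shifts the reaction energy by -5.0 kcal/mol in the median, by -6.5 kcal/mol to -3.4 kcal/mol in eight of ten; this step, one of those counted, lies inside that span. For a further step in this class, the reaction energy at ωB97M-V/def2-TZVP is estimated as the one at B3LYP-D3(BJ)/def2-SVP less 5.0 kcal/mol, usually to within 1.6 kcal/mol (how far the span above reaches from its median); it is the shift's spread that the margin measures: how near either level comes to the true value is another matter. Applied to this step, the rule turns -30.2 kcal/mol into -35.2 kcal/mol (less 5.0 kcal/mol); the calculation at ωB97M-V/def2-TZVP has -35.1 kcal/mol, 0.1 kcal/mol away, inside the margin.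

How often such an estimate holds was counted on some computed cases of the class; for further cases it may hold less often.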